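Question: how does `C=C1CC1(N)CO` break up into `C=C=C(C)N` and `C=O`, which bonds change on the way, and how high is the barrier?

Start with the drawn structure, `C=[C:6]1[CH2:4][C:9]1(N)[CH2:1][OH:3]`. The molecule holds a ring of three carbon atoms: C6, C4 and C9. C6 bears an exocyclic methylene group through a double bond. C4 is the plain methylene member of the ring. C9 bears two groups, an amino group and the hydroxymethyl arm, in which C1 is bonded to O3 and O3 to H3. In the products C4 has become a methyl group on C9, C6 stands in the middle of two cumulated double bonds, and C1 and O3 leave as a molecule of their own.

From this the changes can be read off. C4-H3 forms. O3-H3 breaks, C9-C1 breaks and C4-C6 breaks. C1-O3 rises to a double bond, and C9-C6 rises to a double bond. The reacting atoms H3, O3, C1, C9, C6 and C4 form a ring of six atoms at the transition state.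

What would one expect from the structures alone? The forecaster reasoned that opening the small ring would give back energy as soon as the ring bond stretches. It reasoned that the amino group on C9 would support the carbon that the departing fragment leaves, so the barrier should come out below that of an ordinary fragmentation of this kind. The forecaster thought that the oxygen would give up its hydrogen only once C4 could accept it, and that C4 would reach that state only once the ring bond had begun to open. The ring bond was therefore expected to go before the bond from oxygen to hydrogen, and the path was expected to run in two stages over a single saddle point. The forecaster judged that the opening ring would pull the saddle point toward the reactant side while the loss of the hydroxyl bond should push it the other way, which should leave it central.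

Now the path itself, with two conventions to set down. For the energies: unless something else is named, an energy here is an electronic energy at B3LYP-D3(BJ)/def2-SVP in the gas phase, and a barrier is counted from the minimum at the reactant end of the path. For the bonds: by bond order is meant the Wiberg bond order in the IAO basis, by charge the IAO charge.

The place to look on the reactant side of the summit is the gap between H3 and C4, and beside it the ring bond. There, 26% into the stretch of the path in which the bonds change, the electronic energy at B3LYP-D3(BJ)/def2-SVP in the gas phase stands at 46.5 kcal/mol above the minimum at the reactant end of the path; C4-H3 is 1.76 Å long (bond order 0.11), O3-H3 is 1.00 Å long (0.75), C9-C1 is 1.59 Å long (0.91), C4-C6 is 1.97 Å long (0.74).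

Next look at the hydrogen between its two partners, and at the bond that ties C1 to the ring carbon. Just beyond the summit, 51% into that stretch the energy stands at 67.7 kcal/mol; C4-H3 is 1.19 Å long (bond order 0.69), O3-H3 is 1.53 Å long (0.21), C9-C1 is 1.71 Å long (0.68), C4-C6 is 2.10 Å long (0.30).

Where is the summit? The transition state lies at 47% of the stretch of the path in which the bonds change. On that position, the blind forecast that the transition state would be central holds: judged by how far the bond changes have come, the transition state is central.

How high is it? The calculation finds a 68.4 kcal/mol barrier in electronic energy above the minimum at the reactant end of the path at B3LYP-D3(BJ)/def2-SVP in the gas phase. A single-point energy on the same geometry yields a 74.0 kcal/mol barrier in electronic energy above the minimum at the reactant end of the path at ωB97M-V/def2-TZVP//B3LYP-D3(BJ)/def2-SVP in the gas phase. The blind forecast of 33.0 kcal/mol for the barrier in electronic energy above the minimum at the reactant end of the path at B3LYP-D3(BJ)/def2-SVP in the gas phase was 35.4 kcal/mol too low.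

Do the bonds change one after the other? For the departure of the carbonyl fragment, along the path C4-C6 changes before C9-C1. Of the hydrogen's old bond it can be said that along the path C9-C1 lags behind O3-H3. Regarding the ring bond and the hydroxyl bond, the blind forecast that C4-C6 would change before O3-H3 along the path gets no firm call, as the numbers point both ways: before the summit the lengths put C4-C6 ahead, while just beyond it the bond orders put O3-H3 ahead. As to the shape of the whole path, the forecast that the path would run in two stages does not hold: the path runs in one stage.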